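How high is the barrier when this azimine meets methyl acrylate, and what should I allow for on a next step of its kind?

Start with the groups on the reacting atoms in `CC(=O)[N-:8]/[N+:7](C)=[N:9]/C.COC(=O)[CH:1]=[CH2:2]>>COC(=O)[C@H:1]1[N:9](C)[N:7](C)[N:8](C(C)=O)[CH2:2]1`: N8 carries an acetyl group, N9 a methyl group and the central nitrogen N7 a methyl group of its own, while C1 of the alkene carries the methyl ester group and one hydrogen, and C2 is the methylene end. The step drawn here, read from left to right, is a 1,3-dipolar cycloaddition of an azimine to an alkene.

Let us go through the two molecules in turn. The azimine is an open chain of three nitrogens with N7 in the middle. As drawn, N8 holds the formal negative charge, N7 holds the formal positive charge, and a double bond joins N7 to N9. The carbonyl carbon of the acetyl group stands directly on N8. In methyl acrylate, a double bond joins C1 to C2, and the carbonyl carbon of the ester group stands directly on C1.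

Now pair up the atoms. The two ends of the nitrogen chain react with the two alkene carbons: the methyl-bearing N9 meets the ester-bearing C1, and the acetyl-bearing N8 meets the methylene end C2. N9-C1 forms, and N8-C2 forms. N9-N7 drops to a single bond, and C1-C2 drops to a single bond. No bond breaks in this step. The saddle point has the exo shape, with the ester's carbonyl group s-trans to the C1-C2 double bond.

The product is new in one thing: a five-membered ring of three adjacent nitrogens and two carbons, free of formal charges, with C1 a stereocentre drawn in one configuration.

Electronic energies in the gas phase, barriers from the complex of the two partners; both levels on geometries from B3LYP-D3(BJ)/def2-SVP. A complex of the two molecules lies 12.1 kcal/mol below them at B3LYP-D3(BJ)/def2-SVP, and the saddle point 0.7 kcal/mol below them: counted from the separated molecules the barrier would be negative, so the barriers here count from the complex. One caution: in a basis of this size each partner borrows the other's basis functions once the two are close, which lowers the complex and the transition state by a few kcal/mol against the separated molecules (basis-set superposition). +3.0 kcal/mol: by so much this step's barrier moves from B3LYP-D3(BJ)/def2-SVP, 11.4 kcal/mol, to ωB97M-V/def2-TZVP, 14.4 kcal/mol. Its class, 186 steps computed alike, has a median of +4.7 kcal/mol for that change, with eight of ten from +2.8 kcal/mol to +6.3 kcal/mol: this step lies inside that span. In eight of ten or more of these steps the class's median, added to the barrier at B3LYP-D3(BJ)/def2-SVP, gave the barrier at ωB97M-V/def2-TZVP to within 1.9 kcal/mol: on a next step of the class computed alike allow for that much. On this step itself 11.4 kcal/mol with the median added gives 16.1 kcal/mol, 1.7 kcal/mol from the 14.4 kcal/mol at ωB97M-V/def2-TZVP: within that allowance; without the median added the miss is 3.0 kcal/mol; this step is one of the 186 steps counted.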